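Which bonds are new and which are gone when the two molecules of this step combine into one ring? On the left stands `C[N+:7](=[CH2:5])[N-:6]C(=O)c1ccccc1`: N7 carries a methyl group, the methylene carbon C5 and N6, and N6 carries a benzoyl group through its carbonyl carbon. N7 bears the formal positive charge and N6 the formal negative charge. The other molecule, `FC(F)(F)[C:3]#[CH:8]`, has a trifluoromethyl group on C3 and one hydrogen on C8, and these two carbons share a triple bond. The right side is one neutral molecule, `C[N:7]1[CH2:5][C:3](C(F)(F)F)=[CH:8][N:6]1C(=O)c1ccccc1`. The step drawn here, read from left to right, is a 1,3-dipolar cycloaddition of an azomethine imine to an alkyne.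

Two bonds form. C5-C3 joins the methylene carbon to the carbon bearing the trifluoromethyl group, and N6-C8 joins the nitrogen bearing the benzoyl group to the carbon bearing the hydrogen. No bond breaks outright. C5-N7, double on the left, drops to a single bond, and C3-C8, triple on the left, drops to a double bond. The formal charges on N6 and N7 are gone on the right. The product has one five-membered ring of two adjacent nitrogen atoms and three carbon atoms. In that ring, C5 is a methylene carbon between N7 and C3, C3 has the trifluoromethyl group as its third neighbour, and C8 has its hydrogen as its third neighbour, with N6 and C3 as the other two.

Both levels are run on one set of geometries, from B3LYP-D3(BJ)/def2-SVP; all energies are electronic energies in the gas phase; reaction energies are differences between the separate, relaxed molecules of the two sides. This step's reaction energy is -64.2 kcal/mol at M06-2X/def2-TZVP and -66.8 kcal/mol at ωB97M-V/def2-TZVP; that is a shift of -2.6 kcal/mol. For this class (137 counted steps), the same change of level shifts the reaction energy by -3.2 kcal/mol in the median, by -4.0 kcal/mol to -2.5 kcal/mol in eight of ten; among those counted, this step lies inside that span. For a further step of this class, take 3.2 kcal/mol off its reaction energy at M06-2X/def2-TZVP to estimate the one at ωB97M-V/def2-TZVP, give or take 0.8 kcal/mol, that span's farthest reach from its median; it is the shift's spread that the margin measures: how near either level comes to the true value is another matter. This step by the rule: -64.2 kcal/mol less 3.2 kcal/mol comes to -67.4 kcal/mol; the calculation at ωB97M-V/def2-TZVP has -66.8 kcal/mol, a gap of 0.6 kcal/mol, inside the margin.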